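Let us put on the board what the forecaster could see: the two drawn reactants, the drawn product, the list of bonds that change, and the question. What stayed hidden from it was every length, every bond order and every energy of the calculation.

We write the reaction out as `Fc1ccc([C:8]#[N+:6][O-:2])cc1.COC[CH:3]=[CH2:4]>>COC[C@@H:3]1[O:2][N:6]=[C:8](c2ccc(F)cc2)[CH2:4]1`. To fix the names, partner A is `[O-:2][N+:6]#[C:8]c1ccc(F)cc1`, which bears O2, N6 and C8, and partner B is `[CH2:4]=[CH:3]COC`, which bears C3 and C4. In partner A the atoms C8, N6 and O2 stand in a row, with the fluorophenyl ring on C8 and a formal negative charge on O2. In partner B the double bond joins C3, which carries the methoxymethyl group, and C4, a methylene end. C8-C4 forms and O2-C3 forms, so a ring closes, and C3 ends up next to the ring oxygen.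

Now the reasoning from the structures alone. The forecaster reasoned that the aryl group on C8 would spread out the electrons of partner A and should push the barrier up somewhat. It thought that the fluorine would count for little. In the forecaster's view the methoxymethyl group would neither activate nor deactivate the double bond, so that a middling barrier should follow. For the geometry, the forecaster mistook C8 for the more nucleophilic end of partner A, which in a nitrile oxide is the oxygen, and argued that C4 would be the more accessible end of partner B. From this it expected the carbon-carbon contact to be the tighter of the two at the saddle point and the carbon-oxygen contact to be the wider. The forecaster judged that both distances would still stand beyond their final values and that the reaction should give off much heat, so that the transition state should come early.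

We turn to the optimised saddle point, where the reacting atoms form a ring of five atoms. It carries a single imaginary frequency of 378i cm-1, and the path has a single stage. We start with the carbon-carbon contact, where the structure has C8-C4 measuring 2.23 Å at the transition state. The forecast of 2.18 Å for C8-C4 is 0.05 Å shorter than the calculated value and counts as a hit. For scale, the same pair of atoms ends as C8-C4 measuring 1.51 Å at the product end of the path.

Next the carbon-oxygen contact. Here we find O2-C3 measuring 2.35 Å at the transition state. On that distance, the forecast of 2.40 Å for O2-C3 is 0.05 Å longer than the calculated value and counts as a hit. In the finished ring we have O2-C3 measuring 1.45 Å at the product end of the path.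

Lengths are one measure of how far things have come, and bond orders are another. A word on definitions before we use them: by bond order is meant the Wiberg bond order in the IAO basis, by charge the IAO charge, at B3LYP-D3(BJ)/def2-SVP. In these terms C8-C4 has covered 29% of the way to its product bond order at the transition state, and O2-C3 has covered 22% of the way to its product bond order. As a single figure for the pair, the two forming bonds have made 26% of their change in bond order on average. That brings us to where the saddle point stands on the path: the blind forecast that the transition state would be early holds: this is an early transition state.

How much charge passes between the two molecules at this point? By the computed charges, partner A has taken up 0.03 e of charge at the transition state.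

Energies come last, and we need a convention for them: barriers are counted from the separated molecules; unless something else is named they are given in enthalpy, in the gas phase, at ωB97M-V/def2-TZVP//B3LYP-D3(BJ)/def2-SVP. We begin with what it costs to bring the two molecules into their shapes at the saddle point. The split of the energy says that the 17.5 kcal/mol of electronic energy to distort partner A, the 4.3 kcal/mol of electronic energy to distort partner B and the electronic interaction energy of -13.5 kcal/mol between them add up to the barrier of 8.3 kcal/mol in electronic energy above the separated molecules at B3LYP-D3(BJ)/def2-SVP in the gas phase. For the reaction as a whole the calculation gives a -48.4 kcal/mol reaction energy in enthalpy between the separate, relaxed molecules of the two sides at ωB97M-V/def2-TZVP//B3LYP-D3(BJ)/def2-SVP in the gas phase. Then the height of the saddle point, for which we obtain a barrier in enthalpy above the separated molecules at ωB97M-V/def2-TZVP//B3LYP-D3(BJ)/def2-SVP in the gas phase that comes to 13.5 kcal/mol. Against this value, the blind forecast of 12.0 kcal/mol for the barrier in enthalpy above the separated molecules at ωB97M-V/def2-TZVP//B3LYP-D3(BJ)/def2-SVP in the gas phase lies 1.5 kcal/mol under the calculated value and counts as a hit.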